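Let us put the first reaction on the board: `C1CCC([C@@H:6]([CH:9]=[CH2:1])[S:7][C:4]#[N:8])C1>>C1CCC(/[CH:6]=[CH:9]/[CH2:1][N:8]=[C:4]=[S:7])C1`. In the drawing, C6 carries S7, the vinyl carbon C9 and a cyclopentyl ring. S7 is bonded to C4, and C4 ends in N8. The second member, `[CH2:1]=[CH:9][C@@H:6]([S:7][C:4]#[N:8])c1cccc(C#N)c1`, has a 3-cyanophenyl ring on C6 in place of the cyclopentyl ring, and the rest of the drawing is identical. The change sits on an atom that loses a bond. S7-C6 breaks and N8-C1 forms in the same step, C6-C9 and S7-C4 rise to double bonds, C9-C1 drops to a single bond, C4-N8 drops from a triple to a double bond, and the reacting atoms form a ring of six atoms at the transition state.

From the structures one would expect the group on C6 to matter. The forecaster reasoned that C6 would be left with some electron deficiency as the sulfur departed. It reasoned that an aryl ring should spread that deficiency over the ring and should conjugate with the new double bond. A cyclopentyl ring should offer weaker support. The meta cyano group should trim the advantage of the aryl ring, but it should not reverse it. The forecaster argued that the conjugated alkene of the aryl product should already help at the transition state. The forecaster expected the 3-cyanophenyl member to have the lower barrier, and it guessed a size for the gap.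

Now the energies: energies are given in electronic energy at ωB97M-V/def2-TZVP//B3LYP-D3(BJ)/def2-SVP in the gas phase, unless something else is named, and a barrier is counted from the reactant at its lowest located minimum. The blind forecast that the 3-cyanophenyl member would have the lower barrier holds: the barrier in electronic energy above the reactant at its lowest located minimum at ωB97M-V/def2-TZVP//B3LYP-D3(BJ)/def2-SVP in the gas phase for the cyclopentyl member, 24.8 kcal/mol, is higher than that for the 3-cyanophenyl member, 22.5 kcal/mol. On the size of the gap, the blind forecast of 2.5 kcal/mol for the gap by which the 3-cyanophenyl member would lie below the other, both barriers taken in electronic energy above the reactant at its lowest located minimum at ωB97M-V/def2-TZVP//B3LYP-D3(BJ)/def2-SVP in the gas phase, came out 0.2 kcal/mol too large, which counts as a hit. In the calculation, the barrier in electronic energy above the reactant at its lowest located minimum at ωB97M-V/def2-TZVP//B3LYP-D3(BJ)/def2-SVP in the gas phase of the 3-cyanophenyl member lies 2.3 kcal/mol below that of the cyclopentyl member.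

We now look at each transition state in turn. Bond orders are Wiberg bond orders in the IAO basis and charges are IAO charges, at B3LYP-D3(BJ)/def2-SVP. We begin at C6, with the bond that breaks there. The two members are about the same in the S7-C6 distance, the charge on N8 and the charge on C1, all at the transition state. Next we ask about N8-C1, the bond that forms. N8-C1 at the transition state of the cyclopentyl member, 2.18 Å, is shorter than that bond at the transition state of the 3-cyanophenyl member, 2.25 Å. Back at the carbon that bears the group, the charge on C6 at the transition state of the 3-cyanophenyl member, -0.06 e, is more negative than that at the transition state of the cyclopentyl member, -0.03 e. Within each member we can compare the two bonds. S7-C6 is further along than N8-C1 at the transition state of the cyclopentyl member, and at the transition state of the 3-cyanophenyl member, N8-C1 is less advanced than S7-C6. Along the path, the transition state is central in both members. At the end of the step, the reaction energy in electronic energy between the reactant and the product, each at its lowest located minimum at ωB97M-V/def2-TZVP//B3LYP-D3(BJ)/def2-SVP in the gas phase for the 3-cyanophenyl member, -8.7 kcal/mol, is lower than that for the cyclopentyl member, -4.4 kcal/mol.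

Does the N8-C1 distance at the transition state go along with the barrier here?

In this pair the lower barrier in electronic energy above the reactant at its lowest located minimum at ωB97M-V/def2-TZVP//B3LYP-D3(BJ)/def2-SVP in the gas phase goes with the longer N8-C1 distance at the transition state.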